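Notes for later, so I can rebuild this one from the structures alone. The step as drawn: `COC(=O)[C:6](=[CH2:7])/[CH:8]=[CH:1]/COC/[CH:4]=[CH:3]/F>>COC(=O)[C:6]1=[CH:8][C@@H:1]2COC[C@H:4]2[C@H:3](F)[CH2:7]1`. The ester group sits on C6, and C7 next to it is a methylene end. The fluorine sits on C3, the end of the second alkene. C1 and C4 are the carbons that carry the tether, two methylene groups around one oxygen. As drawn, from left to right, this step is an intramolecular Diels-Alder reaction.

Two bonds form: C7-C3 and C1-C4. C6-C8 rises to a double bond, while C7-C6, C8-C1 and C3-C4 each drop to a single bond. The product as drawn has a six-membered carbocycle fused to a five-membered ring that holds the oxygen. At the saddle point the ring fusion is trans.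

The saddle point and the minima on both sides were optimised at B3LYP-D3(BJ)/def2-SVP, and every other level is a single point on those geometries. So what to pin down: how high is the barrier at the geometry's own level, what does each single point give for this same saddle point, and how far apart are the numbers? Unless something else is named, an energy here is an electronic energy at B3LYP-D3(BJ)/def2-SVP in the gas phase, and a barrier is counted from the reactant at its lowest located minimum.

The geometry's own level comes with a barrier in electronic energy above the reactant at its lowest located minimum at B3LYP-D3(BJ)/def2-SVP in the gas phase that comes to 23.6 kcal/mol. The first single point, on the same basis set, brings a barrier in electronic energy above the reactant at its lowest located minimum at B3LYP/def2-SVP//B3LYP-D3(BJ)/def2-SVP in the gas phase that comes to 27.6 kcal/mol. A second single point, with another method and basis set, brings a barrier in electronic energy above the reactant at its lowest located minimum at M06-2X/6-311+G(d,p)//B3LYP-D3(BJ)/def2-SVP in the gas phase that comes to 27.5 kcal/mol. The third brings a barrier in electronic energy above the reactant at its lowest located minimum at ωB97M-V/def2-TZVP//B3LYP-D3(BJ)/def2-SVP in the gas phase that comes to 28.4 kcal/mol.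

Now the two ends of the path, in the same order of levels. The calculation starts with a -37.2 kcal/mol reaction energy in electronic energy between the separate, relaxed molecules of the two sides at B3LYP-D3(BJ)/def2-SVP in the gas phase. Next comes a -35.2 kcal/mol reaction energy in electronic energy between the separate, relaxed molecules of the two sides at B3LYP/def2-SVP//B3LYP-D3(BJ)/def2-SVP in the gas phase. The second single point has a -38.8 kcal/mol reaction energy in electronic energy between the separate, relaxed molecules of the two sides at M06-2X/6-311+G(d,p)//B3LYP-D3(BJ)/def2-SVP in the gas phase. The third has a -40.5 kcal/mol reaction energy in electronic energy between the separate, relaxed molecules of the two sides at ωB97M-V/def2-TZVP//B3LYP-D3(BJ)/def2-SVP in the gas phase.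

Back to the barrier, this time as shifts against the geometry's own level. What does the dispersion term contribute? At B3LYP-D3(BJ)/def2-SVP, in electronic energy, the D3(BJ) dispersion term lowers the barrier, counted from the reactant at its lowest located minimum, by 4.0 kcal/mol. And the second single point? Going from B3LYP-D3(BJ)/def2-SVP to M06-2X/6-311+G(d,p)//B3LYP-D3(BJ)/def2-SVP, in electronic energy in the gas phase, raises the barrier, counted from the reactant at its lowest located minimum, by 3.9 kcal/mol. Last, the third one: going from B3LYP-D3(BJ)/def2-SVP to ωB97M-V/def2-TZVP//B3LYP-D3(BJ)/def2-SVP, in electronic energy in the gas phase, raises the barrier, counted from the reactant at its lowest located minimum, by 4.8 kcal/mol.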